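A: Start from the drawn reactant, `N[C:2]1([C:1]2(O)C[CH:7]2[CH3:3])C[NH:9]1`. C1 belongs to a three-membered carbon ring and carries a hydroxyl group. C7 is in that same ring and bears the methyl group C3, whose hydrogen H3 is the one that moves.

B: And C2?

A: C2 is bonded to C1, carries an amino group, and sits in a three-membered ring with N9 and a methylene carbon. N9 has one hydrogen of its own.

B: The product is `N/[C:2](C[NH2:9])=[C:1](\O)C[CH:7]=[CH2:3]`. Which bonds does that demand?

A: C3-H3 breaks and N9-H3 forms, which moves the hydrogen from the methyl carbon to the ring nitrogen. C7-C1 breaks, and that opens the carbon ring. N9-C2 breaks, and that opens the nitrogen ring. C7-C3 rises to a double bond, giving a terminal alkene, and C1-C2 rises to a double bond bearing the hydroxyl and the amino group.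

B: Count the reacting atoms at the saddle point.

A: H3, C3, C7, C1, C2 and N9: at the saddle point they form a ring of six atoms.

B: Three bonds break and one forms in the same step. How high is the barrier, and how does that number depend on the level named with it?

A: The convention comes before any energy: the level is B3LYP-D3(BJ)/def2-SVP in the gas phase and the energies are given in electronic energy, unless something else is named; a barrier is counted from the minimum at the reactant end of the path. The saddle point and the minima on both sides were optimised there, and every other level is a single point on those geometries.

B: Then take the levels by name, one after another.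

A: In the calculation, the barrier in electronic energy above the minimum at the reactant end of the path in the gas phase, always with the saddle point and the minima on both sides as optimised at B3LYP-D3(BJ)/def2-SVP, comes to 39.1 kcal/mol at B3LYP-D3(BJ)/def2-SVP, 39.8 kcal/mol at B3LYP/def2-SVP, 51.8 kcal/mol at M06-2X/def2-TZVP and 50.4 kcal/mol at ωB97M-V/def2-TZVP.

B: What does the dispersion term do here?

A: For this saddle point, at B3LYP-D3(BJ)/def2-SVP, in electronic energy, the D3(BJ) dispersion term moves the barrier, counted from the minimum at the reactant end of the path, by 0.7 kcal/mol, which counts as about the same.

B: Now the shifts against the geometry's own level, in the same order.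

A: For this step, going from B3LYP-D3(BJ)/def2-SVP to M06-2X/def2-TZVP//B3LYP-D3(BJ)/def2-SVP, in electronic energy in the gas phase, raises the barrier, counted from the minimum at the reactant end of the path, by 12.7 kcal/mol.

B: And the remaining level?

A: There, going from B3LYP-D3(BJ)/def2-SVP to ωB97M-V/def2-TZVP//B3LYP-D3(BJ)/def2-SVP, in electronic energy in the gas phase, raises the barrier, counted from the minimum at the reactant end of the path, by 11.2 kcal/mol.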